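`C[N:3]([C:4]#N)[CH2:5][OH:8]`

A ring of four atoms, N3, C4, O8 and C5, carries all the bond changes at the saddle point of `C[N:3]([C:4]#N)[CH2:5][OH:8]>>C[N:3]=[CH2:5].N#[C:4][OH:8]`.

What do the two sides of the arrow say about those changes? In the reactant `C[N:3]([C:4]#N)[CH2:5][OH:8]`, N3 bears a methyl group, the cyano group through C4, and the methylene carbon C5, and C5 bears the hydroxyl oxygen O8. On the product side O8 sits on the cyano carbon, so O8-C4 forms. N3-C4 breaks, and C5-O8 breaks. C5-N3 rises to a double bond. O8 keeps its hydrogen on both sides of the arrow. Two molecules leave the step: `[CH2:5]=[N:3]C` holds N3, C5 and the methyl group, and `N#[C:4][OH:8]` holds C4, O8 and the cyano nitrogen.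

Where do the structures of this path come from? The saddle point and the minima on both sides were optimised at B3LYP-D3(BJ)/def2-SVP. Every other level in this text is a single point on those geometries.

The drawn structures leave two questions open. How high does the saddle point stand above the minimum at the reactant end? And how far does that number differ from one level to the next?

The second question comes up for answer now, and one convention governs the numbers that settle it: the level is B3LYP-D3(BJ)/def2-SVP in the gas phase and the energies are given in electronic energy, unless something else is named; a barrier is counted from the minimum at the reactant end of the path.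

How much difference does each single point make? The comparison opens with B3LYP/def2-SVP: set against B3LYP-D3(BJ)/def2-SVP, B3LYP/def2-SVP//B3LYP-D3(BJ)/def2-SVP moves the barrier, counted from the minimum at the reactant end of the path, by 0.3 kcal/mol, which counts as about the same, both in electronic energy in the gas phase. The next name in the series is M06-2X/def2-TZVP, and here, set against B3LYP-D3(BJ)/def2-SVP, M06-2X/def2-TZVP//B3LYP-D3(BJ)/def2-SVP raises the barrier, counted from the minimum at the reactant end of the path, by 6.4 kcal/mol, both in electronic energy in the gas phase. The series closes with ωB97M-V/def2-TZVP, and here, set against B3LYP-D3(BJ)/def2-SVP, ωB97M-V/def2-TZVP//B3LYP-D3(BJ)/def2-SVP raises the barrier, counted from the minimum at the reactant end of the path, by 2.4 kcal/mol, both in electronic energy in the gas phase.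

What, then, are the barriers themselves? The level of the geometry comes in as the reference, and the path over this saddle point has a barrier in electronic energy above the minimum at the reactant end of the path at B3LYP-D3(BJ)/def2-SVP in the gas phase that comes to 76.0 kcal/mol. The step then has a barrier in electronic energy above the minimum at the reactant end of the path at B3LYP/def2-SVP//B3LYP-D3(BJ)/def2-SVP in the gas phase that comes to 76.3 kcal/mol. Next comes a barrier in electronic energy above the minimum at the reactant end of the path at M06-2X/def2-TZVP//B3LYP-D3(BJ)/def2-SVP in the gas phase that comes to 82.4 kcal/mol. The series of barriers closes with a barrier in electronic energy above the minimum at the reactant end of the path at ωB97M-V/def2-TZVP//B3LYP-D3(BJ)/def2-SVP in the gas phase that comes to 78.3 kcal/mol.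

One energy remains to be asked about: what separates the two ends of the path, the reactant on one side and the two product molecules on the other? The calculation opens here with a 25.5 kcal/mol reaction energy in electronic energy between the minima at the two ends of the path at B3LYP-D3(BJ)/def2-SVP in the gas phase. The next entry is a 24.2 kcal/mol reaction energy in electronic energy between the minima at the two ends of the path at B3LYP/def2-SVP//B3LYP-D3(BJ)/def2-SVP in the gas phase. Then comes a 26.2 kcal/mol reaction energy in electronic energy between the minima at the two ends of the path at M06-2X/def2-TZVP//B3LYP-D3(BJ)/def2-SVP in the gas phase. The step closes with a 25.2 kcal/mol reaction energy in electronic energy between the minima at the two ends of the path at ωB97M-V/def2-TZVP//B3LYP-D3(BJ)/def2-SVP in the gas phase.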